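The structures come first: `N#Cc1ccc([C:4]#[N+:2][CH2-:8])cc1.[CH2:3]=[O:5]>>N#Cc1ccc([C:4]2=[N:2][CH2:8][O:5][CH2:3]2)cc1`. A benzene ring sits on C4, with a cyano group at the opposite ring position. C4 is triply bonded to N2, which bears a formal positive charge, and N2 is joined to C8, a methylene end with a formal negative charge. C3 carries only hydrogens and is double-bonded to O5.

The step drawn here, read from left to right, is a 1,3-dipolar cycloaddition of a nitrile ylide to a carbonyl group.

Partner A is `[CH2-:8][N+:2]#[C:4]c1ccc(C#N)cc1`, which bears N2, C4 and C8, and partner B is `[CH2:3]=[O:5]`, which bears C3 and O5.

What has to change? Two bonds form, C4-C3 and C8-O5. C3-O5 drops to a single bond, and C4-N2 drops from a triple to a double bond. The product holds a five-membered ring, and the cyano group and the benzene ring are carried through unchanged.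

How long are the new bonds at the saddle point? The optimised structure has lengths of 2.16 Å for C4-C3 and 2.48 Å for C8-O5 at the transition state. In the finished ring stand C4-C3 measuring 1.52 Å at the product end of the path and C8-O5 measuring 1.42 Å.

How far has each bond come? Bond orders are Wiberg bond orders in the IAO basis and charges are IAO charges, at B3LYP-D3(BJ)/def2-SVP. The new bonds show a C4-C3 bond order of 0.35 at the transition state and a C8-O5 bond order of 0.15. Of the bonds already present, the same structure has a C3-O5 bond order of 1.67 and a C8-N2 bond order of 1.60. In the calculation, C4-C3 has made 29% of its change in bond order, and C8-O5 has made 13% of its change in bond order. The saddle point is early, and the path runs in one stage.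

Which partner gives electrons on the way there? Partner A has given up 0.25 e of charge at the transition state, and partner B has taken up 0.25 e of charge at the transition state. Among the frontier orbitals, the gap from the HOMO of partner B to the LUMO of partner A at B3LYP-D3(BJ)/def2-SVP, 5.1 eV, is larger than the gap from the HOMO of partner A to the LUMO of partner B at B3LYP-D3(BJ)/def2-SVP, 4.6 eV.

Energies come next. Unless something else is named, barriers are counted from the complex of the two partners and given in enthalpy, in the gas phase, at ωB97M-V/def2-TZVP//B3LYP-D3(BJ)/def2-SVP.

What does it cost to bend each partner into shape? Here the electronic distortion energy of partner B at B3LYP-D3(BJ)/def2-SVP in the gas phase, 4.0 kcal/mol, is smaller than that of partner A, 8.3 kcal/mol. Against that cost stands an electronic interaction energy of -16.5 kcal/mol between the two distorted partners at the transition state at B3LYP-D3(BJ)/def2-SVP in the gas phase.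

How high is the climb? It comes out as a 2.6 kcal/mol barrier above the complex of the two partners, in enthalpy at ωB97M-V/def2-TZVP//B3LYP-D3(BJ)/def2-SVP in the gas phase.

Where does the step end? The path closes with a reaction energy of -59.2 kcal/mol between the minima at the two ends of the path, in enthalpy at ωB97M-V/def2-TZVP//B3LYP-D3(BJ)/def2-SVP in the gas phase.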